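`[H]/N=[C:6](\[NH:7][C:1](=C)N)[NH:9]C`

Three nitrogen atoms sit on C6 in the step as drawn, `[H]/N=[C:6](\[NH:7][C:1](=C)N)[NH:9]C>>[H]/N=[C:6](\[NH-:7])[N@H+:9](C)[C:1](=C)N`: N7, N9 and a third nitrogen, which is joined to C6 by a double bond and carries one hydrogen. By its class are meant the steps of two public data sets, computed anew, that share its pattern of bonds formed, broken and changed in order between the same elements. The reactant is a neutral guanidine with a substituent on each of two of its nitrogens. N9 carries one hydrogen and a methyl group. N7 carries one hydrogen and C1. C1 has three partners as drawn: N7, an amino group, and a terminal methylene to which it is double-bonded. C1, its amino group and its methylene make up the unit that changes place, and the amino group and the carbon-carbon double bond stand in both structures. N7 and N9 are each bonded to C6, and the step takes the unit from one of these nitrogens to the other: N9-C1 forms and N7-C1 breaks in the same step. At the saddle point the reacting atoms form a ring of four atoms: C1, N7, C6 and N9. The product is neutral as a whole and carries two opposite formal charges. New in it is the N9-C1 bond. N9 now bears C6, C1, the methyl group and one hydrogen, with a formal positive charge; N7 bears C6 and one hydrogen, with a formal negative charge. Geometries from B3LYP-D3(BJ)/def2-SVP; on them electronic energies in the gas phase, barriers from the minimum at the reactant end of the path. The barrier of this step: 64.4 kcal/mol at B3LYP/def2-SVP; 63.9 kcal/mol at B3LYP-D3(BJ)/def2-SVP; the move, -0.5 kcal/mol. In its class, 59 steps computed alike, the same change comes to +0.3 kcal/mol in the median and to between -0.6 kcal/mol and +0.7 kcal/mol in eight of ten: this step lies inside that span. Between B3LYP/def2-SVP and B3LYP-D3(BJ)/def2-SVP the class's median move is small, +0.3 kcal/mol: on a next step of this class computed alike it is the allowance that counts: 0.9 kcal/mol around the barrier at B3LYP/def2-SVP with the median added, as in eight of ten or more of these steps. On this step itself 64.4 kcal/mol with the median added gives 64.7 kcal/mol, 0.8 kcal/mol from the 63.9 kcal/mol at B3LYP-D3(BJ)/def2-SVP: within that allowance; taken as it is, the barrier at B3LYP/def2-SVP misses that at B3LYP-D3(BJ)/def2-SVP by 0.5 kcal/mol; this step is itself among the 59 steps counted.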